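On seeing the two structures, the forecaster thought of a swap inside a small closed array of atoms. Let us put them on the board. We have `CC1(C)CCC1=O` and `CC=O`, and the product is `CC(=O)CCC(C)(C)C=O`. With the reacting atoms marked, the whole step reads `CC1(C)C[CH2:8][C:5]1=O.C[CH:6]=O>>CC(C)(C[CH2:8][C:6](C)=O)[CH:5]=O`. The ketone is a ring of four carbon atoms with two methyl groups on the carbon next to the carbonyl carbon C5; on the other side of C5 sits the methylene carbon C8. In the aldehyde, C6 is the carbonyl carbon and H6 is the hydrogen on it. On the way to the product C8-C5 breaks and C6-H6 breaks, while C8-C6 forms and C5-H6 forms. For the names we use from now on, partner A is `C[CH:6]=O`, which bears H6 and C6, and partner B is `CC1(C)C[CH2:8][C:5]1=O`, which bears C5 and C8.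

The forecaster reasoned that two closed-shell molecules exchanging an alkyl group and a hydrogen would have no easy orbital route. It reasoned that the electrons of the two breaking bonds would have to be rearranged in a tight arrangement, and that this should be costly. The forecaster thought that the opening of the small ring should soften the cost somewhat. The barrier was still expected to stay beyond thermal reach. For the geometry, the forecaster pictured the hydrogen roughly midway between its two carbons, since it thought such transfers should sit close to symmetric. The carbon-carbon bond of the ring was expected to be clearly stretched yet still interacting. The forecaster judged the exchange balanced, so the saddle point should look like neither end of the path; its guess was central.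

Now we go through what comes out, starting with the geometry. The reacting atoms H6, C5, C6 and C8 form a ring of four atoms at the saddle point, and the vibrational analysis there has a single imaginary frequency of 844i cm-1. We take the hydrogen's old bond to begin with. The optimised path has C6-H6 measuring 1.12 Å at the reactant end of the path, and then C6-H6 measuring 1.28 Å at the transition state. On this distance, the forecast of 1.35 Å for C6-H6 was 0.07 Å too long, which counts as a hit. Next we look at the bond of the four-membered ketone that opens. We find C8-C5 measuring 1.53 Å at the reactant end of the path, and then C8-C5 measuring 2.05 Å at the transition state. The forecast of 2.10 Å for C8-C5 was 0.05 Å too long, which counts as a hit. The two new contacts are C5-H6 measuring 1.44 Å and C8-C6 measuring 2.16 Å.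

How high is the climb? A word on conventions: the level is ωB97M-V/def2-TZVP//B3LYP-D3(BJ)/def2-SVP in the gas phase and the energies are given in electronic energy, unless something else is named; a barrier is counted from the separated molecules. We can split the cost between the two molecules, and the 18.5 kcal/mol of electronic energy to distort partner A, the 43.5 kcal/mol of electronic energy to distort partner B and the electronic interaction energy of -1.3 kcal/mol between them add up to the barrier of 60.7 kcal/mol in electronic energy above the separated molecules at B3LYP-D3(BJ)/def2-SVP in the gas phase. The single-point energy on that geometry leads to a barrier of 67.8 kcal/mol in electronic energy above the separated molecules at ωB97M-V/def2-TZVP//B3LYP-D3(BJ)/def2-SVP in the gas phase. For the height, the blind forecast of 55.0 kcal/mol for the barrier in electronic energy above the separated molecules at ωB97M-V/def2-TZVP//B3LYP-D3(BJ)/def2-SVP in the gas phase was 12.8 kcal/mol too low.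

What remains is how far the four bonds have come at the saddle point. Here by bond order is meant the Wiberg bond order in the IAO basis, by charge the IAO charge, at B3LYP-D3(BJ)/def2-SVP. For the ring bond, C8-C5 has made 62% of its change in bond order at the transition state, and for the hydrogen's old bond, C6-H6 has made 43% of its change in bond order. On the forming side, at the transition state, C5-H6 and C8-C6 are about equally far along. Over the whole set, the four forming and breaking bonds have made 44% of their change in bond order on average at the transition state. As to the place of the saddle point on the path, the blind forecast that the transition state would be central holds: the saddle point is central.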